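What could the forecaster see? Only the drawn structures, the bonds that change, and what was asked. No energy, no distance, no bond order from any calculation. I start from the same place.

The reactant is `C/[N:7]=[C:5](\O)[N:9]=[C:4](N)N`, an open chain. The product is `C[N:7]1[C:4](N)(N)[N:9]=[C:5]1O`, a ring of four atoms. N7 bears the methyl group. C4 bears two amino groups. C5 bears the hydroxyl group and sits between N7 and N9. The C4-N7 bond forms, and that closes the ring through N9 and C5. No bond breaks. In the drawing, C4-N9 drops to a single bond. C5-N9 rises to a double bond. C5-N7 drops to a single bond.

Now the forecaster's reasoning. The forecaster reasoned that the open chain enjoys delocalization along its whole length. It reasoned that the two amino groups should leave C4 a poor target for attack. The forecaster judged N7 to be a reluctant nucleophile. It reasoned that the chain would have to twist before the lone pair could meet the pi system. The forecaster thought that the small ring would give up the conjugation, so the step should run uphill. A costly closure was therefore expected. The forecaster inferred that the transition state should look like the product. It expected the ring to be closing, with C4-N7 still longer than its final length.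

I commit to that picture and turn to the calculation. I take geometry before energy. At the saddle point the calculation gives a C4-N7 distance of 1.87 Å at the transition state. At the far end the ring has a C4-N7 distance of 1.60 Å at the product end of the path. Next I want to know how much bond is there. A word on terms: by bond order is meant the Wiberg bond order in the IAO basis, by charge the IAO charge, at B3LYP-D3(BJ)/def2-SVP. The calculation gives a C4-N7 bond order of 0.49 at the transition state, and C4-N7 stands at 62% of its change in bond order. Around the ring I find a C4-N9 bond order of 1.02, a C5-N9 bond order of 1.48 and a C5-N7 bond order of 1.27. As for the course of the path, the path runs in one stage.

Now the energies. The convention comes before any value: unless something else is named, an energy here is an electronic energy at ωB97M-V/def2-TZVP on geometries from B3LYP-D3(BJ)/def2-SVP in the gas phase, and a barrier is counted from the minimum at the reactant end of the path. The calculation gives a 39.3 kcal/mol barrier in electronic energy above the minimum at the reactant end of the path at ωB97M-V/def2-TZVP//B3LYP-D3(BJ)/def2-SVP in the gas phase. For the whole step it gives a reaction energy of 35.0 kcal/mol in electronic energy between the minima at the two ends of the path at ωB97M-V/def2-TZVP//B3LYP-D3(BJ)/def2-SVP in the gas phase.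

I go item by item. On the barrier: the blind forecast of 42.0 kcal/mol for the barrier in electronic energy above the minimum at the reactant end of the path at ωB97M-V/def2-TZVP//B3LYP-D3(BJ)/def2-SVP in the gas phase came out 2.7 kcal/mol too high. On the position of the saddle point: the blind forecast that the transition state would be late holds: the saddle point is late. On the new bond: the blind forecast of 1.90 Å for C4-N7 at the transition state came out 0.03 Å too long, which counts as a hit.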